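`COc1ccccc1[N@+:4](C)([CH2:6][C:5]#[CH:2])[O-:1]`

Look at the nitrogen, class. N4 carries four groups: a methyl group, an aryl ring with a methoxy group on the ring carbon next to the point of attachment, the oxygen O1 and the methylene carbon C6. What about formal charges? N4 is positive and O1 is negative. Go along the chain from C6 and you reach C5, which is joined by a triple bond to C2, the terminal carbon with its one hydrogen. So the oxygen and that far end of the chain are both within the one molecule. Here is the reaction as drawn: `COc1ccccc1[N@+:4](C)([CH2:6][C:5]#[CH:2])[O-:1]>>COc1ccccc1[N:4](C)[O:1][CH:2]=[C:5]=[CH2:6]`.

The step drawn here, read from left to right, is a [2,3] shift of propargylamine N-oxides to O-allenyl hydroxylamines.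

Which bonds must change? C2-O1 forms and C6-N4 breaks in the same step. C5-C6 rises to a double bond, and the triple bond between C2 and C5 is a double bond in the product. What stays in place? The methyl group and the aryl ring remain on N4, and N4 keeps O1 as well, now through a neutral single bond.

The saddle point and the minima on both sides were optimised at B3LYP-D3(BJ)/def2-SVP, and every other level here is a single point on those structures. The level is B3LYP-D3(BJ)/def2-SVP in the gas phase, the energies are given in electronic energy and a barrier is counted from the reactant at its lowest located minimum, unless something else is named. How high is the barrier, and how far does the number differ from level to level?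

Take the shifts to begin with. Start with the level that has another basis set and leaves out the dispersion term: from B3LYP-D3(BJ)/def2-SVP to B3LYP/6-31G(d)//B3LYP-D3(BJ)/def2-SVP the barrier, counted from the reactant at its lowest located minimum, moves by 0.5 kcal/mol: the two values count as about the same; both barriers are in electronic energy in the gas phase. Now take that same basis set with the dispersion term: from B3LYP-D3(BJ)/def2-SVP to B3LYP-D3(BJ)/6-31G(d)//B3LYP-D3(BJ)/def2-SVP the barrier, counted from the reactant at its lowest located minimum, moves by 0.6 kcal/mol: the two values count as about the same; both barriers are in electronic energy in the gas phase. Last comes a level with another functional and another basis set: from B3LYP-D3(BJ)/def2-SVP to PBE0-D3(BJ)/def2-TZVP//B3LYP-D3(BJ)/def2-SVP the barrier, counted from the reactant at its lowest located minimum, rises by 4.7 kcal/mol; both barriers are in electronic energy in the gas phase.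

What, then, are the barriers themselves? The geometry's own level yields a barrier of 12.4 kcal/mol above the reactant at its lowest located minimum, in electronic energy at B3LYP-D3(BJ)/def2-SVP in the gas phase. Going on in the same order, the calculation has a barrier of 12.9 kcal/mol above the reactant at its lowest located minimum, in electronic energy at B3LYP/6-31G(d)//B3LYP-D3(BJ)/def2-SVP in the gas phase. The next entry is a barrier of 13.0 kcal/mol above the reactant at its lowest located minimum, in electronic energy at B3LYP-D3(BJ)/6-31G(d)//B3LYP-D3(BJ)/def2-SVP in the gas phase. The series closes with a barrier of 17.1 kcal/mol above the reactant at its lowest located minimum, in electronic energy at PBE0-D3(BJ)/def2-TZVP//B3LYP-D3(BJ)/def2-SVP in the gas phase.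

Now turn to the product. Where does it lie against the reactant? The geometry's own level yields a reaction energy that comes to -24.2 kcal/mol between the reactant and the product, each at its lowest located minimum, in electronic energy at B3LYP-D3(BJ)/def2-SVP in the gas phase. In the same order of levels, you next meet a reaction energy that comes to -25.7 kcal/mol between the reactant and the product, each at its lowest located minimum, in electronic energy at B3LYP/6-31G(d)//B3LYP-D3(BJ)/def2-SVP in the gas phase. After that stands a reaction energy that comes to -23.8 kcal/mol between the reactant and the product, each at its lowest located minimum, in electronic energy at B3LYP-D3(BJ)/6-31G(d)//B3LYP-D3(BJ)/def2-SVP in the gas phase. The series closes with a reaction energy that comes to -19.8 kcal/mol between the reactant and the product, each at its lowest located minimum, in electronic energy at PBE0-D3(BJ)/def2-TZVP//B3LYP-D3(BJ)/def2-SVP in the gas phase.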